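The reactant `c1cc([C@@H:6]([CH2:5][CH:2]=[CH2:4])[CH:8]=[CH2:3])co1` is an open chain of six reacting carbons. C6 sits in the middle of that chain: it carries a furan ring attached through one of the ring carbons, a vinyl group made of C8 and C3, and the methylene C5. C5 is linked in turn to C2, which is doubly bonded to the terminal methylene C4. The two chain ends, C4 and C3, are unsubstituted. In the product `c1cc(/[CH:6]=[CH:8]/[CH2:3][CH2:4][CH:2]=[CH2:5])co1` the furan ring stands on a double bond. The bookkeeping can be read from the two drawings. C4-C3 forms. C5-C6 breaks. C2-C5 and C6-C8 each gain double-bond character, while C4-C2 and C8-C3 each drop to a single bond. At the transition state the reacting atoms form a ring of six atoms, and the path treated here is the one with the boat shape.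

From the structures alone, the forecaster reasoned that the furan ring on C6 would steady the developing allylic character at that carbon and would so reduce the cost of the shift. The forecaster judged that the boat arrangement would cost extra energy against the alternative shape, and it reasoned that the barrier should reflect a balance of these two effects. The forecaster argued that the substituent on C6 would make the transition state more dissociative, so that breaking should run ahead of forming. The forecaster thought that the newly conjugated alkene would make the product the more stable side, and it concluded that the transition state should therefore lie early. A shift of this kind was expected to pass through a single transition state with no intermediate.

Two conventions are needed to follow the path: the bond orders are of Wiberg's kind, in the IAO basis and the charges are IAO charges, and barriers are counted from the minimum at the reactant end of the path; unless something else is named they are given in electronic energy, in the gas phase, at B3LYP-D3(BJ)/def2-SVP.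

The place to look is the top of the profile, where both the old and the new sigma bond are partial: at 49% of the stretch of the path in which the bonds change the electronic energy at B3LYP-D3(BJ)/def2-SVP in the gas phase is 34.2 kcal/mol above the minimum at the reactant end of the path, with C4-C3 at 2.34 Å (bond order 0.32), C5-C6 at 2.28 Å (0.36). The climb to this point amounts to a barrier of 34.2 kcal/mol in electronic energy above the minimum at the reactant end of the path at B3LYP-D3(BJ)/def2-SVP in the gas phase; a single-point evaluation on the same geometry yields a barrier of 43.3 kcal/mol in electronic energy above the minimum at the reactant end of the path at ωB97M-V/def2-TZVP//B3LYP-D3(BJ)/def2-SVP in the gas phase. On the height of the climb, the blind forecast of 36.0 kcal/mol for the barrier in electronic energy above the minimum at the reactant end of the path at B3LYP-D3(BJ)/def2-SVP in the gas phase came out 1.8 kcal/mol too high, which counts as a hit. As to where the saddle point lies, the blind forecast that the transition state would be early does not hold: judged by how far the bond changes have come, the transition state is central.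

Beyond the top, the question is how the two sigma bonds stand relative to one another on the product side, and the computed path shows that at 73% of the stretch of the path in which the bonds change the electronic energy at B3LYP-D3(BJ)/def2-SVP in the gas phase is 27.0 kcal/mol above the minimum at the reactant end of the path, with C4-C3 at 2.04 Å (bond order 0.68), C5-C6 at 2.50 Å (0.11). Concerning the sequence, the blind forecast that C5-C6 would change before C4-C3 along the path holds: along the path C4-C3 lags behind C5-C6. The forecast that the path would run in one stage holds: the path has a single stage.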